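What does the drawing put on the reacting atoms? The step as drawn is `CC[C:7](C(=[OH+])/[CH:1]=[CH:3]/c1ccccc1)=[CH2:5]>>CC[C+:7]1C(O)=[CH:1][C@H:3](c2ccccc2)[CH2:5]1`. C3 carries a phenyl ring and one hydrogen, while C5 is a bare methylene end. C7 carries an ethyl group and is joined to the protonated carbonyl carbon, whose oxygen holds a hydrogen and the formal positive charge. That same carbon is joined on its other side to C1, which bears one hydrogen.

As drawn, from left to right, this step is a Nazarov cyclisation.

What must change? C5-C3 forms, and this new bond closes the ring. The product has a five-membered ring, with the ethyl group still on C7. C5-C7 drops to a single bond, and C1-C3 drops to a single bond. C1 ends double-bonded to the carbon that bears the oxygen, the oxygen is now a hydroxyl group, and the formal positive charge stands on C7.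

A drawing of the two ends says nothing about the path between them, and a sceptic wants each of these points settled separately. By bond order is meant the Wiberg bond order in the IAO basis, by charge the IAO charge, at B3LYP-D3(BJ)/def2-SVP. How close have C5 and C3 come at the saddle point? The optimised transition state has C5-C3 at 2.04 Å at the transition state, and the path finishes with C5-C3 at 1.55 Å at the product end of the path.

A distance alone leaves open how much bonding exists there, and how much of each double bond remains. The structure carries a C5-C3 bond order of 0.48 at the transition state, along with a C5-C7 bond order of 1.39 and a C1-C3 bond order of 1.22. How much of the road has the new bond covered? C5-C3 has covered 47% of the way to its product bond order. Where, then, does the saddle point lie between reactant and product, and do the bonds change in separate stages? The transition state is central, and along the path the bonds change in one stage.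

Does charge gather on the atoms of the new bond on the way up? The calculation has C5 with a charge of -0.22 e at the reactant end of the path, beside C5 with a charge of -0.23 e at the transition state. On the phenyl side stands C3 with a charge of 0.00 e at the reactant end of the path, beside C3 with a charge of -0.03 e at the transition state.

Energies remain, and they need a stated basis: what follows is free energy (harmonic, 1 M) at ωB97M-V/def2-TZVP on geometries from B3LYP-D3(BJ)/def2-SVP in the gas phase wherever nothing else is named, with each barrier counted from the reactant at its lowest located minimum. How high is the climb to this saddle point? The computed step has a barrier of 17.3 kcal/mol in free energy (harmonic, 1 M) above the reactant at its lowest located minimum at ωB97M-V/def2-TZVP//B3LYP-D3(BJ)/def2-SVP in the gas phase. And where does the ring closure end? The calculation closes the step with a reaction energy of -1.1 kcal/mol in free energy (harmonic, 1 M) between the separate, relaxed molecules of the two sides at ωB97M-V/def2-TZVP//B3LYP-D3(BJ)/def2-SVP in the gas phase.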